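`[H]/N=[N+:4](/[C:1]([NH-:3])=[CH2:7])[CH3:2]`

A methyl group, C2, sits on a positively charged nitrogen, N4, and a negatively charged nitrogen, N3, stands on the neighbouring carbon, C1, in the reaction `[H]/N=[N+:4](/[C:1]([NH-:3])=[CH2:7])[CH3:2]>>[H]/N=[N:4]/[C:1]([NH:3][CH3:2])=[CH2:7]`. A class here gathers steps in which the same bonds change; in this step a carbon-nitrogen bond forms and a carbon-nitrogen bond breaks; its fellow members are steps that start from one molecule, from two public data sets, recomputed here. In the steps of one class the same bonds change and the same ones share an atom; the members have at most 9 non-hydrogen atoms. The reactant and the product are isomers, and each is neutral overall. In the reactant, the two formal charges sit on N3 and N4. N4 carries three groups: the methyl carbon C2, the carbon C1, and a second nitrogen that is double-bonded to N4 and bears one hydrogen. N3 carries one hydrogen and the negative charge. C1 holds both N3 and N4, and it also carries the methylene end C7 by a double bond. N3 and N4 have no bond to each other, and C1 stands between them. The carbon C2 has three hydrogens and one bond to a heavy atom, the one to N4. In this step the C2-N3 bond forms and the C2-N4 bond breaks. In the product, N3 bears the methyl group and one hydrogen and has no formal charge. N4 has lost its positive charge and now has two neighbours, C1 and the nitrogen with the hydrogen. B3LYP-D3(BJ)/def2-SVP, gas phase, for energies, geometries and harmonic frequencies alike; in this class one molecule passes through the saddle point, and both barriers count from the minimum at the reactant end of the path. Zero-point energy is what a molecule's vibrations keep at absolute zero; a barrier takes in its change from starting point to saddle point. This step's barrier goes from 40.9 kcal/mol in electronic energy to 38.3 kcal/mol with zero-point energy: by -2.6 kcal/mol. -2.2 kcal/mol is the median correction over 49 of the class's steps, and -3.1 kcal/mol to -1.4 kcal/mol holds four in five of them; the step told here lies inside that range. The rule to carry over: electronic barrier less 2.2 kcal/mol gives the barrier with zero-point energy, within 0.9 kcal/mol for at least four in five counted steps. Checked on this step itself: 38.7 kcal/mol from the rule, 38.3 kcal/mol from the calculation, a distance of 0.4 kcal/mol, inside the margin.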